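Let us take this case the way the forecaster had to take it. What could the forecaster see? Only the two drawn structures, the list of bonds that change, the method and the question; what it did not have was any number. The reactant is `C=[C:2]([C:1](=[NH2+])O[CH2-:6])[CH3:9]` and the product is `C=[C:2]=[C:1](N)O[CH2:6][CH3:9]`. You can read the essentials off the drawings yourself. In the reactant the methyl carbon C9 is bonded to C2, and C6 is a methylene carbon with a formal negative charge, attached to the oxygen on C1. The nitrogen on C1 carries the formal positive charge. In the product there are no formal charges. C9-C2 breaks, C6-C9 forms, C1-C2 rises to a double bond, and the bond from C1 to the nitrogen drops to a single bond. The reacting atoms close a ring of five atoms at the saddle point.

How did the reasoning go from there? The forecaster reasoned that a reactant with separated charges should lie high in energy. It reasoned that the neutral product should therefore lie well below it. From that, the forecaster expected an early transition state, with the breaking bond stretched only a little and the forming bond expected to be still long. On the barrier, the forecaster thought the five-membered arrangement would be awkward for a migrating methyl group. It reasoned, though, that the carbanion should be a powerful nucleophile and that the developing allene would stabilise the transition state. The barrier was therefore expected to be moderate.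

Now the calculation, geometry first. At the saddle point it gives C6-C9 at 2.09 Å and C9-C2 at 1.96 Å at the transition state. How far has each bond come? You need a convention for that: bond orders are Wiberg bond orders in the IAO basis and charges are IAO charges, at B3LYP-D3(BJ)/def2-SVP on the data set's geometries. The calculation then gives C6-C9 with a bond order of 0.49 at the transition state and C9-C2 with a bond order of 0.53. Beside them stands C1-C2 with a bond order of 1.44. On the share of change: on average the two forming and breaking bonds stand at 48% of their change in bond order. Comparing the two bonds, at the transition state, C9-C2 and C6-C9 are about equally far along.

Next you want energies, and they need a convention too: the level is B3LYP-D3/TZVP in the gas phase and the energies are given in electronic energy, unless something else is named; a barrier is counted from the reactant as the data set optimised it on its own. The energies are the RGD1 data set's own, at B3LYP-D3/TZVP; the set assigned the saddle point to this reaction with a trained classifier and reports no path followed from it at a DFT level; bond orders and charges are ours, at B3LYP-D3(BJ)/def2-SVP on the data set's geometries. How high is the climb? The calculation gives a barrier of 51.2 kcal/mol in electronic energy at B3LYP-D3/TZVP in the gas phase (above the reactant as the data set optimised it on its own). Between the two sides it gives a reaction energy of -22.5 kcal/mol in electronic energy at B3LYP-D3/TZVP in the gas phase (between the molecules of the two sides, each as the data set optimised it on its own). For the way back it gives a reverse barrier of 73.7 kcal/mol in electronic energy at B3LYP-D3/TZVP in the gas phase (above the product as the data set optimised it on its own).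

That leaves the verdicts, item by item. On the barrier, the blind forecast of 20.0 kcal/mol for the barrier in electronic energy at B3LYP-D3/TZVP in the gas phase (above the reactant as the data set optimised it on its own) came out 31.2 kcal/mol too low. On where the saddle point stands, the blind forecast that the transition state would be early does not hold: this is a central transition state. On the forming bond, the blind forecast of 2.30 Å for C6-C9 at the transition state came out 0.21 Å too long. On the breaking bond, the forecast of 1.90 Å for C9-C2 came out 0.06 Å too short, which counts as a hit.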